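Which bonds change in the step `CC[C:5](=[O:4])/[C:3](C(F)(F)F)=[C:7](/C)[O:8][C:6](C)=O>>CC/[C:5]([O:4][C:6](C)=O)=[C:3](\C(F)(F)F)[C:7](C)=[O:8]`, and how high is its barrier?

O4-C6 forms and O8-C6 breaks. Those two bonds share C6, the carbonyl carbon of the acetyl group. Reading the reactant from one end, O4 is the carbonyl oxygen on C5, and C5 also carries the ethyl group and is joined to C3. C3 carries the trifluoromethyl group and is double-bonded to C7. C7 carries a methyl group and O8, and O8 carries the acetyl group through C6. The acetyl group therefore starts on O8 and ends on O4, a shift between two oxygen atoms of one molecule. It keeps its methyl group and its own carbonyl oxygen throughout. Nothing enters or leaves, and the product is an isomer of the reactant. Both drawn structures are open chains.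

The remaining changes lie along the chain that links the two oxygen atoms. O4-C5 drops to a single bond. C5-C3 rises to a double bond. C3-C7 drops to a single bond. C7-O8 rises to a double bond. All six changes belong to the same step. In the product, the carbon-carbon double bond joins the carbon bearing the ethyl group to the carbon bearing the trifluoromethyl group, and the ketone carbonyl group stands next to the methyl group on C7. The two oxygen atoms have exchanged roles: O4 is now the one bearing the acetyl group, and O8 is now the ketone oxygen.

Each number in a solvent rests on single points at the gas-phase geometries, in electronic energy at B3LYP-D3(BJ)/def2-SVP, and is set against the gas phase; the barrier is counted from the minimum at the reactant end of the path; up to 0.5 kcal/mol counts as about the same.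

The calculation gives the acetyl shift a barrier of 10.1 kcal/mol in the gas phase.

In the conductor-like model acetonitrile raises the barrier by 0.3 kcal/mol and toluene raises it by 0.1 kcal/mol: both count as about the same as in the gas phase.

In SMD acetonitrile lowers the barrier by 0.3 kcal/mol and toluene lowers it by 0.4 kcal/mol: both count as about the same as in the gas phase.

Between the conductor-like model and SMD the barrier differs most for acetonitrile: by 0.6 kcal/mol, SMD's being the lower.

Charges are IAO charges.

The labelled atoms are O4 and O8, the two oxygen atoms between which the acetyl group moves, C6, the carbonyl carbon of that group, and C5, C3 and C7, the three carbons of the chain linking the oxygen atoms; at them O4-C6 forms, O8-C6 breaks, O4-C5 drops to a single bond, C3-C7 drops to a single bond, C5-C3 rises to a double bond and C7-O8 rises to a double bond.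

At the transition state the labelled atoms bear 0.14 e more charge, signs aside, than at the reactant end of the path.

Of every 100 steps computed alike whose labelled atoms bear over 0.10 e more charge, signs aside, at the transition state, acetonitrile in the conductor-like model lowers the barrier in 64, leaves it about the same in 21 and raises it in 15: this step is one of the 21 with about the same barrier; in SMD acetonitrile leaves this step's barrier about the same.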